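Before any energy, what does the drawing itself say? The reaction as drawn is `CO[C:8]([CH:5]=[CH2:4])=[CH2:2].C[C:9](C)=[S:7]>>CO[C:8]1=[CH:5][CH2:4][C:9](C)(C)[S:7][CH2:2]1`. A methoxy group sits on C8, next to the methylene end C2 of the diene. The other methylene end, C4, is attached to C5, which bears a hydrogen and no further group. On the partner molecule, two methyl groups sit on C9, and S7, doubly bonded to C9, carries no group. C4-C9 forms and C2-S7 forms, so a six-membered ring closes. C5-C8 rises to a double bond, while C4-C5 drops to a single bond, C8-C2 drops to a single bond and C9-S7 drops to a single bond.

As drawn, from left to right, this step is a hetero-Diels-Alder reaction of a diene with a thiocarbonyl compound.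

The saddle point and the minima on both sides were optimised at B3LYP-D3(BJ)/def2-SVP, and every other level here is a single point on those geometries. What has to be known? How high is the barrier, what is the reaction energy, and how far does each number differ from level to level?

Unless something else is named, barriers are counted from the separated molecules and given in electronic energy, in the gas phase, at B3LYP-D3(BJ)/def2-SVP. Starting from the level of the geometry, the step has a barrier that comes to 9.9 kcal/mol in electronic energy above the separated molecules at B3LYP-D3(BJ)/def2-SVP in the gas phase. Its two ends are separated by a reaction energy that comes to -37.3 kcal/mol in electronic energy between the separate, relaxed molecules of the two sides at B3LYP-D3(BJ)/def2-SVP in the gas phase.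

What happens when the basis set alone changes? The step then has a barrier that comes to 13.2 kcal/mol in electronic energy above the separated molecules at B3LYP-D3(BJ)/def2-TZVP//B3LYP-D3(BJ)/def2-SVP in the gas phase. Beside it stands a reaction energy that comes to -31.8 kcal/mol in electronic energy between the separate, relaxed molecules of the two sides at B3LYP-D3(BJ)/def2-TZVP//B3LYP-D3(BJ)/def2-SVP in the gas phase. In electronic energy in the gas phase, the change from B3LYP-D3(BJ)/def2-SVP to B3LYP-D3(BJ)/def2-TZVP//B3LYP-D3(BJ)/def2-SVP raises the barrier, counted from the separated molecules, by 3.3 kcal/mol.

The next question concerns B3LYP/6-31G(d), which needs its own check. There the step has a barrier that comes to 19.5 kcal/mol in electronic energy above the separated molecules at B3LYP/6-31G(d)//B3LYP-D3(BJ)/def2-SVP in the gas phase. Its ends are separated by a reaction energy that comes to -27.8 kcal/mol in electronic energy between the separate, relaxed molecules of the two sides at B3LYP/6-31G(d)//B3LYP-D3(BJ)/def2-SVP in the gas phase. In electronic energy in the gas phase, the change from B3LYP-D3(BJ)/def2-SVP to B3LYP/6-31G(d)//B3LYP-D3(BJ)/def2-SVP raises the barrier, counted from the separated molecules, by 9.6 kcal/mol.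

What of another functional on the basis set of the geometry's level? The answer is a barrier that comes to 15.4 kcal/mol in electronic energy above the separated molecules at ωB97X-D/def2-SVP//B3LYP-D3(BJ)/def2-SVP in the gas phase. With it comes a reaction energy that comes to -42.7 kcal/mol in electronic energy between the separate, relaxed molecules of the two sides at ωB97X-D/def2-SVP//B3LYP-D3(BJ)/def2-SVP in the gas phase. In electronic energy in the gas phase, the change from B3LYP-D3(BJ)/def2-SVP to ωB97X-D/def2-SVP//B3LYP-D3(BJ)/def2-SVP raises the barrier, counted from the separated molecules, by 5.5 kcal/mol.

That functional can also be taken to the triple-zeta basis set. The step then shows a barrier that comes to 18.4 kcal/mol in electronic energy above the separated molecules at ωB97X-D/def2-TZVP//B3LYP-D3(BJ)/def2-SVP in the gas phase. Its companion is a reaction energy that comes to -37.9 kcal/mol in electronic energy between the separate, relaxed molecules of the two sides at ωB97X-D/def2-TZVP//B3LYP-D3(BJ)/def2-SVP in the gas phase. In electronic energy in the gas phase, the change from B3LYP-D3(BJ)/def2-SVP to ωB97X-D/def2-TZVP//B3LYP-D3(BJ)/def2-SVP raises the barrier, counted from the separated molecules, by 8.5 kcal/mol.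

One level remains to be asked about, M06-2X/6-311+G(d,p). For this step it yields a barrier that comes to 14.1 kcal/mol in electronic energy above the separated molecules at M06-2X/6-311+G(d,p)//B3LYP-D3(BJ)/def2-SVP in the gas phase. The two ends stand apart by a reaction energy that comes to -39.3 kcal/mol in electronic energy between the separate, relaxed molecules of the two sides at M06-2X/6-311+G(d,p)//B3LYP-D3(BJ)/def2-SVP in the gas phase. In electronic energy in the gas phase, the change from B3LYP-D3(BJ)/def2-SVP to M06-2X/6-311+G(d,p)//B3LYP-D3(BJ)/def2-SVP raises the barrier, counted from the separated molecules, by 4.2 kcal/mol.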